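`C[O:7][CH:1](C)/[N:2]=[CH:8]/N`

At O7 one bond has to be made and one broken, in the reaction `C[O:7][CH:1](C)/[N:2]=[CH:8]/N>>C[O:7][CH:8](N)/[N:2]=[CH:1]/C`. C8-O7 forms and C1-O7 breaks. In the same step, C8-N2 drops to a single bond and C1-N2 rises to a double bond. In the reactant, O7 carries a methyl group and is bonded to C1, which also bears a second methyl group, while C8 bears the amino group. In the product, O7 is bonded to C8, beside the amino group, and C1 is a carbon with its methyl group and a double bond to N2. N2 stays bonded to both carbons on both sides of the arrow.

At the saddle point, the reacting atoms O7, C1, N2 and C8 form a ring of four atoms. That saddle point and the minima on both sides were optimised at B3LYP-D3(BJ)/def2-SVP in the gas phase, and B3LYP/def2-SVP and M06-2X/def2-TZVP are single points on those geometries. How high is the barrier for this shift of O7? How far does that number differ among the three levels, and what reaction energy belongs to each?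

Throughout, energies are given in electronic energy at B3LYP-D3(BJ)/def2-SVP in the gas phase, unless something else is named, and a barrier is counted from the minimum at the reactant end of the path. Consider the dispersion term on its own first: at B3LYP-D3(BJ)/def2-SVP, in electronic energy, the D3(BJ) dispersion term moves the barrier, counted from the minimum at the reactant end of the path, by 0.6 kcal/mol, which counts as about the same. For this saddle point, in electronic energy in the gas phase, the change from B3LYP-D3(BJ)/def2-SVP to M06-2X/def2-TZVP//B3LYP-D3(BJ)/def2-SVP raises the barrier, counted from the minimum at the reactant end of the path, by 7.5 kcal/mol.

Now the barriers themselves, in the same order. The passage of O7 from C1 to C8 has a barrier of 48.6 kcal/mol in electronic energy above the minimum at the reactant end of the path at B3LYP-D3(BJ)/def2-SVP in the gas phase. With the dispersion term removed, the same structures give a barrier of 49.2 kcal/mol in electronic energy above the minimum at the reactant end of the path at B3LYP/def2-SVP//B3LYP-D3(BJ)/def2-SVP in the gas phase. The remaining single point yields a barrier of 56.1 kcal/mol in electronic energy above the minimum at the reactant end of the path at M06-2X/def2-TZVP//B3LYP-D3(BJ)/def2-SVP in the gas phase.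

The two ends of the path remain to be compared. Between `COC(C)/N=C/N` and `C/C=N/C(N)OC`, the calculation finds a reaction energy in electronic energy between the minima at the two ends of the path at B3LYP-D3(BJ)/def2-SVP in the gas phase that comes to 6.5 kcal/mol. The single point with the dispersion term removed has a reaction energy in electronic energy between the minima at the two ends of the path at B3LYP/def2-SVP//B3LYP-D3(BJ)/def2-SVP in the gas phase that comes to 5.9 kcal/mol. The last entry for this pair of structures is a reaction energy in electronic energy between the minima at the two ends of the path at M06-2X/def2-TZVP//B3LYP-D3(BJ)/def2-SVP in the gas phase that comes to 6.0 kcal/mol.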